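Two bonds have to be made in `CC[N:2]=[N+:1]=[N-:3].C[C:8](C=O)=[CH2:5]>>CC[N:2]1[N:1]=[N:3][CH2:5][C@@:8]1(C)C=O`: N2-C8 and N3-C5. Both molecules stay whole. C8-C5 drops to a single bond, N2-N1 drops to a single bond, and N2, N1, N3, C5 and C8 close a five-membered ring.

As drawn, from left to right, this step is a 1,3-dipolar cycloaddition of an azide to an alkene.

A sceptic stops here and asks what has to be known before anyone quotes a barrier for this step. Which kind of energy is meant? Counted from what? Does the number change with either choice?

One convention has to be fixed for a start: unless something else is named, an energy here is an electronic energy at ωB97M-V/def2-TZVP on geometries from B3LYP-D3(BJ)/def2-SVP in the gas phase and a barrier is counted from the separated molecules. On that footing the calculation places the saddle point at a barrier of 17.8 kcal/mol at ωB97M-V/def2-TZVP//B3LYP-D3(BJ)/def2-SVP in the gas phase, in electronic energy, above the separated molecules.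

Bare electronic energy leaves the vibrations of the molecules out of account. What do they do to the figure? With zero-point energy included, the count comes to a barrier of 18.8 kcal/mol at ωB97M-V/def2-TZVP//B3LYP-D3(BJ)/def2-SVP in the gas phase, in electronic energy with zero-point energy, above the separated molecules.

The enthalpy of activation is the heat taken up at constant pressure in going from the starting molecules to the transition state. For this step the calculation has a barrier of 18.2 kcal/mol at ωB97M-V/def2-TZVP//B3LYP-D3(BJ)/def2-SVP in the gas phase, in enthalpy, above the separated molecules. At the smaller level, the barrier, counted from the separated molecules, moves by 0.4 kcal/mol when enthalpy takes the place of electronic energy at B3LYP-D3(BJ)/def2-SVP in the gas phase: the two values count as about the same.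

What about free energy? The harmonic treatment gives a barrier of 31.8 kcal/mol at ωB97M-V/def2-TZVP//B3LYP-D3(BJ)/def2-SVP in the gas phase, in free energy (harmonic, 1 atm), above the separated molecules. Low modes are the next thing to question. Treated after Grimme, they give a barrier of 32.1 kcal/mol at ωB97M-V/def2-TZVP//B3LYP-D3(BJ)/def2-SVP in the gas phase, in free energy (low modes after Grimme, 1 atm), above the separated molecules. Does the standard state matter as well? With the molar standard state, the harmonic treatment stands at a barrier of 30.0 kcal/mol at ωB97M-V/def2-TZVP//B3LYP-D3(BJ)/def2-SVP in the gas phase, in free energy (harmonic, 1 M), above the separated molecules, and the Grimme treatment at a barrier of 30.2 kcal/mol at ωB97M-V/def2-TZVP//B3LYP-D3(BJ)/def2-SVP in the gas phase, in free energy (low modes after Grimme, 1 M), above the separated molecules.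

All of this counts from the separated molecules. The two partners also form a complex, and that complex is the minimum at the reactant end of the path. What does the count look like from there? In electronic energy the saddle point stands at a barrier of 22.2 kcal/mol at ωB97M-V/def2-TZVP//B3LYP-D3(BJ)/def2-SVP in the gas phase, in electronic energy, above the complex of the two partners. Enthalpy from the same zero comes to a barrier of 21.3 kcal/mol at ωB97M-V/def2-TZVP//B3LYP-D3(BJ)/def2-SVP in the gas phase, in enthalpy, above the complex of the two partners, and harmonic free energy to a barrier of 25.9 kcal/mol at ωB97M-V/def2-TZVP//B3LYP-D3(BJ)/def2-SVP in the gas phase, in free energy (harmonic, 1 atm), above the complex of the two partners. With the low modes after Grimme, the count reads a barrier of 24.4 kcal/mol at ωB97M-V/def2-TZVP//B3LYP-D3(BJ)/def2-SVP in the gas phase, in free energy (low modes after Grimme, 1 atm), above the complex of the two partners.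

How far apart do the two zeros lie? Counted from the complex of the two partners the barrier in electronic energy at B3LYP-D3(BJ)/def2-SVP in the gas phase is 6.6 kcal/mol higher than counted from the separated molecules. One caution: in a basis of this size each partner borrows the other's basis functions once the two are close, which lowers the complex and the transition state by a few kcal/mol against the separated molecules (basis-set superposition).

Where does the step lead? The step has a reaction energy of -17.3 kcal/mol at B3LYP-D3(BJ)/def2-SVP in the gas phase, in electronic energy, between the minima at the two ends of the path. The step also has a reaction energy of -23.2 kcal/mol at ωB97M-V/def2-TZVP//B3LYP-D3(BJ)/def2-SVP in the gas phase, in electronic energy, between the minima at the two ends of the path.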